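`Br[c:4]1o[cH:6][cH:2][cH:3]1.FC(F)C[CH:5]=[O:9]`

Which quantity changes along with the barrier when the group on C4 is varied in the reaction `Br[c:4]1o[cH:6][cH:2][cH:3]1.FC(F)C[CH:5]=[O:9]>>FC(F)C[C@H:5]1[C@H:6]2O[C@:4](Br)([CH:3]=[CH:2]2)[O:9]1`, the bromo member as drawn, and in its three relatives?

The ring in which the bonds change has six atoms: C4, C3, C2 and C6 from the five-membered ring of `Br[c:4]1[cH:3][cH:2][cH:6]o1`, then C5 and O9 from the aldehyde `[O:9]=[CH:5]CC(F)F`. C6-C5 forms between C6 and the aldehyde carbon C5, and C4-O9 forms between C4 and the aldehyde oxygen O9. These two new bonds close the ring of six. On the way to the product `FC(F)C[C@@H:5]1[O:9][C@@:4]2(Br)[CH:3]=[CH:2][C@@H:6]1O2`, C5-O9 drops to a single bond. Inside the five-membered ring, C6-C2 drops to a single bond, C3-C4 drops to a single bond and C2-C3 rises to a double bond. The ring oxygen stays bonded to both C4 and C6, and in the product it bridges those two carbons. This scheme of bonds is shared by all four members. The aldehyde is the same throughout, and C6 carries a hydrogen in each.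

What differs is one group, and it stands on C4 itself. The four five-membered rings are `Br[c:4]1[cH:3][cH:2][cH:6]o1`, `CO[c:4]1[cH:3][cH:2][cH:6]o1`, `CC[c:4]1[cH:3][cH:2][cH:6]o1` and `Cl[c:4]1[cH:3][cH:2][cH:6]o1`, carrying in turn the bromo, methoxy, ethyl and chloro group. The group thus sits on a reacting atom: C4 takes up the new bond to O9 and is also bonded to the ring oxygen. As drawn, the members fall into three kinds. Bromo and chloro place a halogen on C4, methoxy places an oxygen there, and ethyl places a carbon there. In each product C4 has four single bonds: to the group, to C3, to O9 and to the ring oxygen.

Three things are open. How high is each barrier? Does the reaction energy go along with it? And what do the atoms and the new bonds look like at the transition state?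

For the energies, the level is ωB97M-V/def2-TZVP//B3LYP-D3(BJ)/def2-SVP in the gas phase, the energies are given in electronic energy and a barrier is counted from the separated molecules, unless something else is named. The members are compared by their exo transition states, and the endo ones are left out. In rising order of the barrier in electronic energy above the separated molecules at ωB97M-V/def2-TZVP//B3LYP-D3(BJ)/def2-SVP in the gas phase: the methoxy member, 14.0 kcal/mol; the ethyl member, 19.4 kcal/mol; the chloro member, 21.9 kcal/mol, and the bromo member, 22.5 kcal/mol, about the same. The four values span a range of 8.5 kcal/mol between the lowest and the highest value of the barrier in electronic energy above the separated molecules at ωB97M-V/def2-TZVP//B3LYP-D3(BJ)/def2-SVP in the gas phase in the series.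

Now the reaction energies. Closing the ring gives a reaction energy for the bromo member of -2.4 kcal/mol in electronic energy between the separate, relaxed molecules of the two sides at ωB97M-V/def2-TZVP//B3LYP-D3(BJ)/def2-SVP in the gas phase. Next stands a reaction energy for the methoxy member of -7.9 kcal/mol in electronic energy between the separate, relaxed molecules of the two sides at ωB97M-V/def2-TZVP//B3LYP-D3(BJ)/def2-SVP in the gas phase. Then comes a reaction energy for the ethyl member of -4.0 kcal/mol in electronic energy between the separate, relaxed molecules of the two sides at ωB97M-V/def2-TZVP//B3LYP-D3(BJ)/def2-SVP in the gas phase. The list ends with a reaction energy for the chloro member of -3.0 kcal/mol in electronic energy between the separate, relaxed molecules of the two sides at ωB97M-V/def2-TZVP//B3LYP-D3(BJ)/def2-SVP in the gas phase. Does the reaction energy go along with the barrier here?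

Among the four members, in every pair that differs in both, the lower barrier in electronic energy above the separated molecules at ωB97M-V/def2-TZVP//B3LYP-D3(BJ)/def2-SVP in the gas phase goes with the lower reaction energy between the separate, relaxed molecules of the two sides; in one further pair the barrier differs though the reaction energy does not.

The next quantity is the charge on C4, the atom that carries the group. Here charges are IAO charges and bond orders are Wiberg bond orders in the IAO basis, at B3LYP-D3(BJ)/def2-SVP. In rising order of the charge on C4 at the transition state: the bromo member, 0.21 e; the chloro member, 0.26 e; the ethyl member, 0.32 e; the methoxy member, 0.48 e. Does the charge on C4 at the transition state go along with the barrier?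

Among the four members, in every pair that differs in both, the lower barrier in electronic energy above the separated molecules at ωB97M-V/def2-TZVP//B3LYP-D3(BJ)/def2-SVP in the gas phase goes with the more positive charge on C4 at the transition state.

The partner of C4 in the new bond is O9. In rising order of the charge on O9 at the transition state: the methoxy member, -0.57 e; the ethyl member, -0.52 e, and the bromo member, -0.51 e, and the chloro member, -0.51 e, about the same.

How evenly do the two new bonds change? In rising order of the synchronicity at the transition state: the methoxy member, 0.58; the bromo member, 0.71, and the chloro member, 0.71, and the ethyl member, 0.73, about the same. Where on the path does the saddle point stand? In the calculation, the transition state is central in all four members.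

Which of the two new bonds has come further in each member? C6-C5 is further along than C4-O9 at the transition state of the bromo member, and at the transition state of the methoxy member, C6-C5 is further along than C4-O9. For the two remaining groups, at the transition state of the ethyl member, C4-O9 is less advanced than C6-C5, and at the transition state of the chloro member, C4-O9 is less advanced than C6-C5.

What is the distance across the carbon-carbon bond in the making? The optimised structures have C6-C5 measuring 1.85 Å at the transition state of the bromo member and C6-C5 measuring 1.83 Å at the transition state of the methoxy member. The other two have C6-C5 measuring 1.86 Å at the transition state of the ethyl member and C6-C5 measuring 1.86 Å at the transition state of the chloro member.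

How far have the bond orders of the two new bonds moved? On average the two forming bonds stand at 49% of their change in bond order at the transition state of the bromo member, and on average the two forming bonds stand at 47% of their change in bond order at the transition state of the methoxy member. Likewise, on average the two forming bonds stand at 50% of their change in bond order at the transition state of the ethyl member, and on average the two forming bonds stand at 49% of their change in bond order at the transition state of the chloro member.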